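`c1ccc(C[C@H:8]2[CH:3]=[CH:1][CH2:4]2)cc1>>c1ccc(C/[CH:8]=[CH:3]/[CH:1]=[CH2:4])cc1`

`c1coc([C@H:8]2[CH:3]=[CH:1][CH2:4]2)n1>>c1coc(/[CH:8]=[CH:3]/[CH:1]=[CH2:4])n1`

The pair shown is made of two reactions of a single class: from left to right as drawn, an electrocyclic ring opening of a cyclobutene each time.

Swap one group and you have the whole change between these two structures: the benzyl member carries a benzyl group, joined through its methylene carbon, and the oxazol-2-yl member carries an oxazol-2-yl ring, joined through the ring carbon that stands between nitrogen and oxygen. On the left-hand side of each reaction stands a cyclobutene, a four-membered carbon ring with one double bond. In that ring, C3 and C1 share the double bond, C4 is a methylene carbon, and C8 carries the group and one hydrogen. A bond between C8 and C4 completes the ring. On the right-hand side stands an open chain of carbons running C8, C3, C1, C4, with two double bonds and C4 as its methylene end. For both members, C8-C4 breaks. C8-C3 rises to a double bond, and C1-C4 rises to a double bond. C3-C1 drops to a single bond. The group sits on C8 on both sides, directly on an atom whose bonds change: a ring carbon on the left, and on the right the chain end opposite the methylene.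

What is compared throughout is the electronic reaction energy at B3LYP-D3(BJ)/def2-SVP; the same structures, those optimised in the gas phase, are used in both media; a difference of 1.0 kcal/mol or less is too close to call; above that, the lower reaction energy is the more negative or less positive one; either member's reaction energy is a difference between the reactant and the product, each at its lowest located minimum: right-hand side less left-hand side.

The benzyl member has a reaction energy of -12.9 kcal/mol in the gas phase, the oxazol-2-yl member one of -18.1 kcal/mol: the oxazol-2-yl member is lower in reaction energy by 5.2 kcal/mol.

For the reaction energy in a conductor-like polarizable continuum model of acetonitrile the calculation returns -13.7 kcal/mol for the benzyl member and -18.4 kcal/mol for the oxazol-2-yl member: a difference of 4.7 kcal/mol, and the oxazol-2-yl member lies lower.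

Subtracting the benzyl member's reaction energy from the oxazol-2-yl member's gives the energy of a formal exchange: the oxazol-2-yl member's reaction forwards, the benzyl member's backwards.

The shifts from the gas phase to the conductor-like model of acetonitrile are -0.8 kcal/mol (the benzyl member) and -0.3 kcal/mol (the oxazol-2-yl member); the difference reads -5.2 kcal/mol in the gas phase and -4.7 kcal/mol in the conductor-like model of acetonitrile and so changes by 0.5 kcal/mol.

For 177 pairs from 120 reactions of the class, a reaction energy shifts by 0.6 kcal/mol in the median, a difference by 0.3 kcal/mol (sizes only); eight in ten differences change by 0.7 kcal/mol at most; a lower member can be named in the gas phase in 114 pairs: in the conductor-like model of acetonitrile the same member is lower in 107, the other in none, and the call is too close in 7; this pair was itself counted.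

Given a further pair from this class, take the difference as it stands in the gas phase and use that value in the conductor-like model of acetonitrile: eight pairs out of ten stay within 0.7 kcal/mol; in 107 of the 114 ranked pairs the lower member stays the same; the 0.3 kcal/mol of a difference compares with 0.6 kcal/mol for a reaction energy on its own: at least double; what is measured is the change of medium, not the error of the continuum model.

This pair: a change of 0.5 kcal/mol in the difference, within the 0.7 kcal/mol that covers eight pairs in ten; and the oxazol-2-yl member keeps the lower reaction energy from the gas phase to the conductor-like model of acetonitrile.

How often such an estimate holds was counted on some computed cases of the class; for further cases it may hold less often.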